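Look at what sits on and next to the reacting atoms in this reaction as drawn: `C[C:5](=[CH2:3])[C:2](C)=[O:4].C1[CH:9]=[CH:6]1>>C[C:5]1=[C:2](C)[O:4][C@@H:6]2C[C@@H:9]2[CH2:3]1`. As drawn, from left to right, this step is a hetero-Diels-Alder reaction of a heterodiene with an alkene. Take the heterodiene, `[CH2:3]=[C:5](C)[C:2](C)=[O:4]`, and read along its four reacting atoms. C3 is a terminal methylene carbon with two hydrogens. C5, double-bonded to C3, carries a methyl group. C2, joined to C5 by a single bond, carries the second methyl group and is double-bonded to O4, the carbonyl oxygen. What about the alkene, `[CH:6]1=[CH:9]C1`? It is cyclopropene, a ring of three carbons. C6 and C9 are the two ends of its double bond, each with one hydrogen, and the third ring atom is an unlabelled methylene carbon joined to both.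

Which bonds change? Two bonds form: C3-C9 joins the methylene end of the heterodiene to one alkene carbon, and O4-C6 joins the oxygen to the other. C3-C5 drops to a single bond, and so does C2-O4, while C5-C2 rises to a double bond. C9-C6 drops to a single bond as well. At the saddle point the reacting atoms form a ring of six atoms, and the transition state is endo.

What is new in the product, `C[C:5]1=[C:2](C)[O:4][C@@H:6]2C[C@@H:9]2[CH2:3]1`? You now have a six-membered ring holding one oxygen, fused to the three-membered ring along C6-C9. C6 bears O4, C9 bears C3, and the new double bond between C2 and C5 carries both methyl groups.

Gas phase, electronic energies, barriers from the separated molecules; the geometries come from B3LYP-D3(BJ)/def2-SVP. This step's barrier is 15.0 kcal/mol at M06-2X/def2-TZVP and 14.9 kcal/mol at ωB97M-V/def2-TZVP: it moves by -0.1 kcal/mol. Of its class 153 steps are computed alike: for them that move has a median of +0.4 kcal/mol, and eight of ten lie between 0.0 kcal/mol and +0.8 kcal/mol: this step lies under the lower end of that span. The class's median move, +0.4 kcal/mol, is small: what counts on a next step of this class computed alike is the allowance: the barrier at M06-2X/def2-TZVP with the median added came within 0.4 kcal/mol of the barrier at ωB97M-V/def2-TZVP in eight of ten or more of these steps. Held against this step: the sum, 15.4 kcal/mol, lies 0.5 kcal/mol from the barrier at ωB97M-V/def2-TZVP, 14.9 kcal/mol: outside the allowance.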